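Student: If I know the median barrier of a reaction class, how well do I know the barrier of one reaction in it?

Tutor: That is the question of how far a class's median can stand in for one of its members, and a single case lets us look at it closely. Start with the structures. One reactant is `N[C:4](O)=[O:9]`, whose carbon C4 carries a nitrogen, a hydroxyl oxygen and the doubly bonded O9. The other is `C/[CH:2]=[CH:3]\N`, in which C2 bears a methyl group and C3 an amino group, with a double bond between C2 and C3. The product is `C[C@H:2]1[C@@:4](N)(O)[O:9][C@H:3]1N`, a ring of four atoms as drawn. To reach it, C2-C4 forms and C3-O9 forms, while C3-C2 drops to a single bond and C4-O9 drops to a single bond. The reacting atoms form a ring of four atoms at the transition state.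

Now, to what family does this step belong?

What makes these reactions one class: C2-C4 and C3-O9 form, and C3-C2 and C4-O9 change their bond order; two reactant molecules; the RGD1 data set, computed anew at B3LYP-D3(BJ)/def2-SVP. Nothing else is shared by rule. The numbers of the class are counted over 40 of the reactions of this class from the RGD1 data set that we have computed anew, each with a path of our own that joins its two ends.

Begin with geometry. How long are the two new bonds at the saddle points of that set? For the carbon-carbon contact the count yields a median C2-C4 length of 1.84 Å at the transition states of the class and a 10th-percentile C2-C4 length of 1.68 Å. For the carbon-oxygen contact it yields a 90th-percentile C3-O9 length of 2.36 Å. What do these numbers say about our own case when it is set aside? On the carbon-carbon side, the class card's estimate of 1.85 Å for C2-C4 at the transition state, made without this reaction, came out 0.16 Å too long. On the carbon-oxygen side, the class card's estimate of 2.12 Å for C3-O9 at the transition state, made without this reaction, came out 0.24 Å too short. The optimised saddle point itself has C2-C4 at 1.69 Å and C3-O9 at 2.36 Å at the transition state. Which of the two new bonds has come further there? A convention is needed for that: bond orders are Wiberg bond orders in the IAO basis, at B3LYP-D3(BJ)/def2-SVP. By that measure, C2-C4 is further along than C3-O9 at the transition state, and the saddle point is central.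

Only now do we turn to energies, and again a convention comes in front: energies are given in electronic energy at ωB97M-V/def2-TZVP//B3LYP-D3(BJ)/def2-SVP in the gas phase, unless something else is named, and a barrier is counted from the complex of the two partners. The anchor is a median barrier of the class of 58.0 kcal/mol in electronic energy above the complex of the two partners. The spread below it is marked by a 10th-percentile barrier of the class of 35.1 kcal/mol. How does the card do for our reaction? Here the class card's estimate of 58.7 kcal/mol for the barrier in electronic energy above the complex of the two partners at ωB97M-V/def2-TZVP//B3LYP-D3(BJ)/def2-SVP in the gas phase, made without this reaction, came out 9.1 kcal/mol too high. How reliable is such an estimate over the whole set? Testing the card against itself yields a mean absolute error of 12.3 kcal/mol for the card's own estimate of the barrier in electronic energy (the median of the other members), each member left out in turn, and for 5% of the members the left-out estimate lies within two kcal/mol of the calculated barrier. What, finally, does the calculation of this reaction itself find? From complex to saddle point the climb comes out as a barrier of 49.6 kcal/mol in electronic energy above the complex of the two partners at ωB97M-V/def2-TZVP//B3LYP-D3(BJ)/def2-SVP in the gas phase. Across the whole path the calculation finds a reaction energy of 20.3 kcal/mol in electronic energy between the minima at the two ends of the path at ωB97M-V/def2-TZVP//B3LYP-D3(BJ)/def2-SVP in the gas phase.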